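I start with what is drawn. The methyl member has the diene `[CH2:4]=[CH:7]/[CH:3]=[CH:6]/C`. The bromo member has the diene `[CH2:4]=[CH:7]/[CH:3]=[CH:6]/Br`. Both meet the same dienophile, `O=C1[CH:2]=[CH:9]C(=O)C(F)=C1`. The varied group sits on C6, and C6 is itself a reacting atom, one end of the diene. I commit to that: the change stands directly on an atom that gains a bond. C6-C2 forms at that end. C4-C9 forms at the other end, the unsubstituted methylene end. C9-C2 drops to a single bond. C3-C6 and C4-C7 drop to single bonds, and C7-C3 rises to a double bond. The fluorine sits on the other ring double bond, and neither C9 nor C2 bears it.

Now the expectation from the structures alone. The forecaster reasoned that methyl would act as a mild donor and help the diene meet the electron-poor quinone. The forecaster reasoned that bromine would pull the diene's occupied orbitals down and work against the reaction. The forecaster expected the methyl member to have the lower barrier; it also guessed how wide the gap would be.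

Energies are given in electronic energy at ωB97M-V/def2-TZVP//B3LYP-D3(BJ)/def2-SVP in the gas phase, unless something else is named, and a barrier is counted from the separated molecules. On the direction of the change, the blind forecast that the methyl member would have the lower barrier holds: the barrier in electronic energy above the separated molecules at ωB97M-V/def2-TZVP//B3LYP-D3(BJ)/def2-SVP in the gas phase for the methyl member, 11.4 kcal/mol, is lower than that for the bromo member, 14.3 kcal/mol. The blind forecast of 2.0 kcal/mol for the gap by which the methyl member would lie below the other, both barriers taken in electronic energy above the separated molecules at ωB97M-V/def2-TZVP//B3LYP-D3(BJ)/def2-SVP in the gas phase, came out 0.9 kcal/mol too small, which counts as a hit.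

I pin down the effect of the change next. Read from the methyl member to the bromo member, the barrier in electronic energy above the separated molecules at ωB97M-V/def2-TZVP//B3LYP-D3(BJ)/def2-SVP in the gas phase of the bromo member lies 2.9 kcal/mol above that of the methyl member.

Now the transition states, one member beside the other. The charges are IAO charges and the bond orders are of Wiberg's kind, in the IAO basis, at B3LYP-D3(BJ)/def2-SVP. The group stands on C6. The next bond to ask about is C6-C2. The two members are about the same in the C6-C2 distance, the charge on C4, the charge on C9 and the charge on C2, all at the transition state.

I move to the other end, to C4-C9. In the calculation, C4-C9 at the transition state of the methyl member, 2.09 Å, is shorter than that bond at the transition state of the bromo member, 2.13 Å. Within the methyl member I set the two new bonds side by side: C6-C2 at the transition state of the methyl member, 2.35 Å, is longer than C4-C9, 2.09 Å. In the bromo member I set them side by side too: C4-C9 at the transition state of the bromo member, 2.13 Å, is shorter than C6-C2, 2.33 Å.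

Then the atom that carries the group. The charge on C6 at the transition state of the bromo member, -0.18 e, is more negative than that at the transition state of the methyl member, -0.06 e.

Where do the two stand on the path? The transition state is early in both members.

Where does each step end? In the calculation, the reaction energy in electronic energy between the separate, relaxed molecules of the two sides at ωB97M-V/def2-TZVP//B3LYP-D3(BJ)/def2-SVP in the gas phase for the bromo member, -44.7 kcal/mol, is lower than that for the methyl member, -42.2 kcal/mol.

The calculation also has a second pair of barriers: the barrier in electronic energy above the separated molecules at B3LYP-D3(BJ)/def2-SVP in the gas phase for the bromo member, 7.2 kcal/mol, is higher than that for the methyl member, 4.3 kcal/mol.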